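A: The forecaster could see the structures, the bonds that change and what was asked. It could see no number from the calculation. The step as drawn is `c1(n(C)c(c(cc1-c1cc(ccc1)Cl)C#N)=O)C[N:2](CCC[CH2:9][Br:7])Cc1n(cnc1)Cc1ccc(C#N)cc1>>C1CC[CH2:9][N+:2]1(Cc1cncn1Cc1ccc(C#N)cc1)Cc1c(cc(C#N)c(=O)n1C)-c1cccc(c1)Cl.[Br-:7]`.

B: What does the drawing offer?

A: N2 carries a chain of four carbons. That chain terminates in C9, which bears Br7. N2-C9 forms and C9-Br7 breaks. The product holds a new ring of five atoms. Its ring nitrogen carries a formal positive charge, and bromide stands beside it as an anion. As drawn, the step is a displacement of bromide by an amine of the same chain, which closes a ring.

B: What barrier did the forecaster reason toward?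

A: The forecaster reasoned that two neutral centres become an ion pair. It concluded that charge must separate with nothing outside the molecule to stabilize it, and it expected that to cost energy.

B: Did it see anything in the molecule working on the barrier?

A: The forecaster judged that the ring closure gains from proximity. It thought the tether would bend the attack somewhat away from linear. It argued that the two heteroaryl-methyl groups on N2 would hinder the attack. It expected the cyano-substituted pyridone to weaken the nucleophile slightly.

B: Any relief?

A: It expected some from the large molecule itself. The departing bromide could lean on nearby hydrogens and the imidazole ring, and the polarizable groups could carry the growing dipole. It expected a folded reactant to offset part of that benefit.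

B: And the geometry at the saddle point?

A: The forecaster reasoned that charge would build late. C9-Br7 should therefore be greatly stretched. N2-C9 should be fairly advanced, and it should stay clearly longer than the final bond. The forecaster thought the ring constraint would favour a somewhat short forming distance.

B: Now the numbers. How high is the climb?

A: For the energies, values are gas-phase electronic energy, counted from the path's first minimum, save where noted. The origin of both energies and geometries is a neural network potential, OrbMol v2. The calculation gives a barrier of 31.4 kcal/mol. The blind guess of 24.0 kcal/mol for the barrier lies 7.4 kcal/mol under the calculated value. The barrier rests on a single starting conformer.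

B: And the step as a whole?

A: Here the computed figure is a reaction energy that comes to 12.6 kcal/mol from the first minimum to the last, where the products remain together as an ion pair.

B: Now the bonds at the transition state.

A: Here Wiberg bond orders come from GFN2-xTB. The saddle point has an N2-C9 bond order of 0.35 in the transition state and a C9-Br7 bond order of 0.53.

B: What distances frame that picture?

A: The reactant has C9-Br7 measuring 1.95 Å at the start of the path, and the product has N2-C9 of length 1.51 Å at the product end.

B: And the forming bond at the saddle point?

A: The optimised structure shows N2-C9 of length 2.02 Å in the transition structure. The forecast of 2.05 Å for N2-C9 is 0.03 Å longer than the calculated value.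

B: And C9-Br7 in that structure?

A: The same geometry shows a C9-Br7 length of 2.55 Å in the transition state. The forecast of 2.55 Å for C9-Br7 is exactly the calculated value. The potential mimics ωB97M-V/def2-TZVPD. The uphill reaction energy belongs to the gas phase. A polar solvent stabilises the ammonium and bromide ions, and there such a ring closure runs downhill.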